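Let us begin with what the forecaster had on the board: the structures, the list of bonds that change, the level and the medium, and nothing from the calculation, neither an energy nor a distance. Here is the step as drawn: `C=[C:7](/[C:3](O)=[CH:6]\O)[C:9](C)(C)[CH3:5]>>C[C:9](C)=[CH2:5].C=[C:7]=[C:3](O)[CH2:6]O`. Let us read it together. C9 is a quaternary carbon that carries three methyl groups, one of them C5, and it is joined to C7. C7 bears a methylene end and is joined to C3. C3 carries a hydroxyl group and is doubly bonded to C6, which carries the second hydroxyl group. H5 leaves C5 and lands on C6. So C6-H5 forms, while C5-H5 and C9-C7 break. C9-C5 rises to a double bond, C3-C7 rises to a double bond, and C3-C6 drops to a single bond. The reacting atoms H5, C5, C9, C7, C3 and C6 form a ring of six. Two molecules come away: `C=C(C)C` and `C=C=C(O)CO`.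

The forecaster mistook isobutene, which is only disubstituted, for a fully substituted alkene, and thought that forming such an alkene would help that fragment leave. It reasoned that the hydroxyl group on C6 would make that carbon a willing taker of hydrogen. Against that, the forecaster argued that turning a conjugated diene into an allene would cost energy. It also argued that a carbon-carbon single bond breaking with scant pi compensation would keep the barrier up. The forecaster guessed one figure for the barrier from that balance. The forecaster reasoned that the step is endothermic, so it expected a late transition state. It expected the C9-C7 distance to be considerably stretched and the C6-H5 bond to be fairly well developed.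

Now we turn to the calculation. The optimised structure has a single imaginary frequency of 1151i cm-1, and the path runs in one stage. Take the carbon-carbon bond that breaks. In the calculation we have a C9-C7 distance of 1.54 Å at the reactant end of the path, and then a C9-C7 distance of 2.27 Å at the transition state. The forecast of 2.15 Å for C9-C7 was 0.12 Å too short, which counts as a hit.

Now H5. On the side it leaves, the optimised structures have a C5-H5 distance of 1.10 Å at the reactant end of the path, and then a C5-H5 distance of 1.45 Å at the transition state. On the receiving side we find a C6-H5 distance of 1.32 Å. The forecast of 1.35 Å for C6-H5 was 0.03 Å too long, which counts as a hit. Set side by side, C6-H5 at the transition state, 1.32 Å, is shorter than C5-H5, 1.45 Å. The imaginary mode belongs to the hydrogen's motion: of the stretching of the three forming and breaking bonds in the imaginary mode, C5-H5 makes up 54%, while of the stretching of the three forming and breaking bonds in the imaginary mode, C9-C7 makes up 2%.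

What does all this cost? The level is ωB97M-V/def2-TZVP//B3LYP-D3(BJ)/def2-SVP in the gas phase and the energies are given in electronic energy, unless something else is named; a barrier is counted from the minimum at the reactant end of the path. In the calculation, keeping the structures of the saddle point and of the minima on both sides as B3LYP-D3(BJ)/def2-SVP gave them, the barrier in electronic energy above the minimum at the reactant end of the path in the gas phase is 68.1 kcal/mol at B3LYP-D3(BJ)/def2-SVP, 73.8 kcal/mol at M06-2X/def2-TZVP and 74.8 kcal/mol at ωB97M-V/def2-TZVP. The blind forecast of 48.0 kcal/mol for the barrier in electronic energy above the minimum at the reactant end of the path at ωB97M-V/def2-TZVP//B3LYP-D3(BJ)/def2-SVP in the gas phase was 26.8 kcal/mol too low. The same path has a reaction energy in electronic energy between the minima at the two ends of the path at ωB97M-V/def2-TZVP//B3LYP-D3(BJ)/def2-SVP in the gas phase that comes to 33.4 kcal/mol.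

What remains is the look of the transition state, and for that we need bond orders. By bond order is meant the Wiberg bond order in the IAO basis, by charge the IAO charge, at B3LYP-D3(BJ)/def2-SVP. Among the three bonds that form or break we find C6-H5 with a bond order of 0.50 at the transition state, C5-H5 with a bond order of 0.40 and C9-C7 with a bond order of 0.35. Along the carbon chain the calculation has C9-C5 with a bond order of 1.43, C3-C7 with a bond order of 1.42 and C3-C6 with a bond order of 1.22. How far has each bond come? C6-H5 has covered 54% of the way to its product bond order, C5-H5 has covered 58% of the way to its product bond order, and C9-C7 has covered 64% of the way to its product bond order. C5-H5 and C6-H5 are about equally far along at the transition state. The three forming and breaking bonds have made 59% of their change in bond order on average at the transition state. The blind forecast that the transition state would be late does not hold: this is a central transition state.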